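Two new bonds must be made in `c1ccc([CH:6]=[N+:2]=[N-:3])cc1.C1COC([C:4]#[CH:5])O1>>c1ccc([C@@H:6]2[N:2]=[N:3][CH:5]=[C:4]2C2OCCO2)cc1`: C6-C4 and N3-C5. C6-N2, drawn double in the reactant, drops to a single bond. C4-C5, drawn triple in the other reactant, ends as a double bond. C6 carries the phenyl ring and one hydrogen, C5 carries one hydrogen, and C4 carries the ring with two oxygen atoms. The product as drawn holds a new five-membered ring of C6, N2, N3, C5 and C4, with N2 and N3 joined by a double bond.

As drawn, from left to right, this step is a 1,3-dipolar cycloaddition of a diazo compound to an alkyne.

Which structures do the energies of this step belong to? The saddle point and the minima on both sides were optimised at B3LYP-D3(BJ)/def2-SVP in gas phase. At the saddle point the reacting atoms form a ring of five atoms. Every other level in this text is a single point on those same geometries.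

How high is the saddle point, and where does the product lie? Unless the sentence names something else, read every energy as electronic energy at B3LYP-D3(BJ)/def2-SVP in the gas phase and every barrier as measured from the complex of the two partners. For the saddle point the calculation finds a barrier that comes to 16.0 kcal/mol above the complex of the two partners, in electronic energy at B3LYP-D3(BJ)/def2-SVP in the gas phase. Across the whole step it arrives at a reaction energy of -45.9 kcal/mol between the minima at the two ends of the path, in electronic energy at B3LYP-D3(BJ)/def2-SVP in the gas phase.

What do the same structures give when only the basis set is exchanged, at B3LYP-D3(BJ)/6-31G(d)? Single-point energies assign the step a barrier that comes to 14.6 kcal/mol above the complex of the two partners, in electronic energy at B3LYP-D3(BJ)/6-31G(d)//B3LYP-D3(BJ)/def2-SVP in the gas phase. The path closes with a reaction energy of -49.6 kcal/mol between the minima at the two ends of the path, in electronic energy at B3LYP-D3(BJ)/6-31G(d)//B3LYP-D3(BJ)/def2-SVP in the gas phase. From B3LYP-D3(BJ)/def2-SVP to B3LYP-D3(BJ)/6-31G(d)//B3LYP-D3(BJ)/def2-SVP the barrier, counted from the complex of the two partners, falls by 1.4 kcal/mol; both barriers are in electronic energy in the gas phase.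

Which barrier belongs to B3LYP/6-31G(d), which keeps that basis set on the same structures? On those geometries the calculation returns a barrier that comes to 17.2 kcal/mol above the complex of the two partners, in electronic energy at B3LYP/6-31G(d)//B3LYP-D3(BJ)/def2-SVP in the gas phase. For the two ends of the step it returns a reaction energy of -47.4 kcal/mol between the minima at the two ends of the path, in electronic energy at B3LYP/6-31G(d)//B3LYP-D3(BJ)/def2-SVP in the gas phase. From B3LYP-D3(BJ)/def2-SVP to B3LYP/6-31G(d)//B3LYP-D3(BJ)/def2-SVP the barrier, counted from the complex of the two partners, rises by 1.2 kcal/mol; both barriers are in electronic energy in the gas phase.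

Now a different functional and a different basis set at once: what does M06-2X/def2-TZVP say of this saddle point? The computed answer is a barrier that comes to 19.7 kcal/mol above the complex of the two partners, in electronic energy at M06-2X/def2-TZVP//B3LYP-D3(BJ)/def2-SVP in the gas phase. The product end of the path stands at a reaction energy of -45.4 kcal/mol between the minima at the two ends of the path, in electronic energy at M06-2X/def2-TZVP//B3LYP-D3(BJ)/def2-SVP in the gas phase. From B3LYP-D3(BJ)/def2-SVP to M06-2X/def2-TZVP//B3LYP-D3(BJ)/def2-SVP the barrier, counted from the complex of the two partners, rises by 3.7 kcal/mol; both barriers are in electronic energy in the gas phase.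

One more single point remains, again with its own functional and its own basis set: what does ωB97X-D/6-311+G(d,p) assign to the step? On the same geometries it yields a barrier that comes to 18.8 kcal/mol above the complex of the two partners, in electronic energy at ωB97X-D/6-311+G(d,p)//B3LYP-D3(BJ)/def2-SVP in the gas phase. For the whole step the figure is a reaction energy of -50.9 kcal/mol between the minima at the two ends of the path, in electronic energy at ωB97X-D/6-311+G(d,p)//B3LYP-D3(BJ)/def2-SVP in the gas phase. From B3LYP-D3(BJ)/def2-SVP to ωB97X-D/6-311+G(d,p)//B3LYP-D3(BJ)/def2-SVP the barrier, counted from the complex of the two partners, rises by 2.8 kcal/mol; both barriers are in electronic energy in the gas phase.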